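Start with what is drawn. The diene `[CH2:7]=[CH:3]/[CH:9]=[CH:2]\C` has a methyl group on C2, at one end, and a bare methylene at the other end, C7. The aldehyde `[O:8]=[CH:5]c1ncco1` has an oxazol-2-yl ring on its carbonyl carbon C5, joined through the ring carbon that stands between the ring nitrogen and the ring oxygen. In the other reaction the diene stays and the aldehyde is `CC(=O)OC[CH:5]=[O:8]`, with an acetoxymethyl group on C5: a methylene carrying the ester oxygen. Drawn in full, the oxazol-2-yl reaction is `C/[CH:2]=[CH:9]\[CH:3]=[CH2:7].c1coc([CH:5]=[O:8])n1>>C[C@@H:2]1[CH:9]=[CH:3][CH2:7][O:8][C@H:5]1c1ncco1`. C2-C5 forms and C7-O8 forms. C9-C3 rises to a double bond. C2-C9 drops to a single bond, C3-C7 drops to a single bond and C5-O8 drops to a single bond. The product `C[C@@H:2]1[CH:9]=[CH:3][CH2:7][O:8][C@H:5]1c1ncco1` has a new six-membered ring with one oxygen in it. The one change between the two reactions sits on C5, an atom that takes on a new bond.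

The forecaster expected the acetoxymethyl aldehyde to behave like a slightly polarised alkyl aldehyde. It reasoned that the oxazol-2-yl ring would be strongly electron-poor and conjugated with the carbonyl, and that this would make C5 more electrophilic toward C2. The forecaster concluded that the oxazol-2-yl aldehyde would have the lower barrier, and that the gap between the two would be clear.

Here the level is ωB97M-V/def2-TZVP//B3LYP-D3(BJ)/def2-SVP in the gas phase, energies are told in electronic energy and a barrier is measured from the separated molecules, save where something else is named. The blind forecast that the oxazol-2-yl member would have the lower barrier holds: the barrier in electronic energy above the separated molecules at ωB97M-V/def2-TZVP//B3LYP-D3(BJ)/def2-SVP in the gas phase for the acetoxymethyl member, 27.4 kcal/mol, is higher than that for the oxazol-2-yl member, 26.3 kcal/mol. The barrier in electronic energy above the separated molecules at ωB97M-V/def2-TZVP//B3LYP-D3(BJ)/def2-SVP in the gas phase of the oxazol-2-yl member lies 1.1 kcal/mol below that of the acetoxymethyl member. As to the size of that gap, the blind forecast of 2.5 kcal/mol for the gap by which the oxazol-2-yl member would lie below the other, both barriers taken in electronic energy above the separated molecules at ωB97M-V/def2-TZVP//B3LYP-D3(BJ)/def2-SVP in the gas phase, came out 1.4 kcal/mol too large, which counts as a hit.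

Now to the transition states. In each member the reacting atoms form a ring of six atoms, in the endo arrangement. The varied group stands on C5. The bond to look at next is C2-C5, which joins that carbon to the diene. C2-C5 at the transition state of the acetoxymethyl member, 2.05 Å, is shorter than that bond at the transition state of the oxazol-2-yl member, 2.09 Å. The other new bond, C7-O8, joins the carbonyl oxygen to the methylene end of the diene. C7-O8 at the transition state of the oxazol-2-yl member, 1.97 Å, is shorter than that bond at the transition state of the acetoxymethyl member, 2.04 Å.

Distances are one measure of progress, and bond orders are another. The bond orders are of Wiberg's kind, in the IAO basis, at B3LYP-D3(BJ)/def2-SVP. How far have the two forming bonds come? The mean share of their change in bond order that the two forming bonds have made at the transition state of the acetoxymethyl member, 43%, and that at the transition state of the oxazol-2-yl member, 44%, are about the same. On how evenly the two bonds change, the synchronicity at the transition state of the oxazol-2-yl member, 0.97, is larger than that at the transition state of the acetoxymethyl member, 0.87. For the place of the saddle point on the path, the transition state is central in both members. At the end of the step, the reaction energy in electronic energy between the separate, relaxed molecules of the two sides at ωB97M-V/def2-TZVP//B3LYP-D3(BJ)/def2-SVP in the gas phase for the acetoxymethyl member, -27.6 kcal/mol, and that for the oxazol-2-yl member, -27.9 kcal/mol, are about the same.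

Does the C7-O8 distance go along with the barrier in this pair?

In this pair the lower barrier in electronic energy above the separated molecules at ωB97M-V/def2-TZVP//B3LYP-D3(BJ)/def2-SVP in the gas phase goes with the shorter C7-O8 distance at the transition state.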